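`CCOC(=O)[C:7]#[N+:2][S-:9].CC(C)(C)[C:4]#[CH:5]`

Two bonds have to be made and none has to be broken outright: find C7-C4 and S9-C5 in this reaction, `CCOC(=O)[C:7]#[N+:2][S-:9].CC(C)(C)[C:4]#[CH:5]>>CCOC(=O)[c:7]1[n:2][s:9][cH:5][c:4]1C(C)(C)C`.

The step drawn here, read from left to right, is a 1,3-dipolar cycloaddition of a nitrile sulfide to an alkyne.

What are the two molecules? Take the nitrile sulfide. Its reacting atoms form a chain of three: carbon C7 is triple-bonded to nitrogen N2, and N2 is singly bonded to the terminal sulfur S9. Look at the formal charges: a plus on N2, a minus on S9, and the molecule as a whole is neutral. What sits at the ends of that chain? S9 bears nothing beyond N2, while C7 bears an ethyl ester group, attached through its carbonyl carbon.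

Now the alkyne. Its triple bond, C4-C5, is terminal: C4 bears a tert-butyl group and C5 bears one hydrogen.

Which atoms of the alkyne pair with which atoms of the chain? Read the drawn product: C7 is bonded to C4, and S9 is bonded to C5. What becomes of the two triple bonds? C7-N2 and C4-C5 are each triple on the left of the arrow and a ring bond on the right, and neither is broken.

What is new in the product? The bonds C7-C4 and S9-C5 close a five-membered ring of C7, N2, S9, C5 and C4. C7 bears the ester group, C4 bears the tert-butyl group and C5 bears its hydrogen, and the product is drawn with no formal charges.

Both barriers count from the separated molecules, at B3LYP-D3(BJ)/def2-SVP in the gas phase, with geometries and harmonic frequencies of that level; in this class two molecules meet at the saddle point.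

The energy that vibrations keep at absolute zero, the zero-point energy, differs between starting point and saddle point: that difference is added.

This reaction's barrier: 8.5 kcal/mol in electronic energy, 9.2 kcal/mol with zero-point energy; the correction is +0.7 kcal/mol.

Over 337 counted reactions of the class: a median of +0.5 kcal/mol, +0.3 kcal/mol to +0.8 kcal/mol for four in five.

What to try on a further reaction of the class: add 0.5 kcal/mol, allow a margin of 0.3 kcal/mol; at least four cases in five stayed inside that.

8.5 kcal/mol plus 0.5 kcal/mol makes 9.0 kcal/mol; computed: 9.2 kcal/mol; the gap, 0.2 kcal/mol, lies inside the margin.

How often such an estimate holds was counted on some computed cases of the class; for further cases it may hold less often.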